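`c1csc([C:4]#[CH:7])c1.Cl[B:3](Cl)[Cl:5]`

C4-B3, C7-Cl5 and B3-Cl5 are the bonds to be made and broken in `c1csc([C:4]#[CH:7])c1.Cl[B:3](Cl)[Cl:5]>>Cl[B:3](Cl)/[C:4](c1cccs1)=[CH:7]\[Cl:5]`. As drawn, from left to right, this step is a haloboration of an alkyne, boron and the halogen adding to one side over four centres.

What are the two molecules? One is a thiophene, a five-membered ring of four carbons and one sulfur, and an ethynyl group stands on a ring carbon next to the sulfur. In that group C4 is the alkyne carbon bonded to the ring, and C7 is the terminal alkyne carbon, which bears one hydrogen. The other molecule is boron trichloride: B3 bears three chlorines, and Cl5 is one of them.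

Which atom receives which new partner? C4-B3 forms at the alkyne carbon that bears the ring. C7-Cl5 forms at the alkyne carbon that bears the hydrogen. B3-Cl5 breaks in the same step. C4-C7 is drawn triple in the alkyne and double in the product.

What is new in the product? C4 now bears boron, and C7 now bears chlorine. B3 now bears two chlorines and C4. As drawn, B3 and Cl5 stand cis across the C4-C7 double bond.

B3LYP-D3(BJ)/def2-SVP for energies, geometries and harmonic frequencies alike, ideal gases at 298.15 K and 1 atm each; in this class two molecules meet at the saddle point, and barriers count from the separated molecules. From electronic to Gibbs free energy a barrier adds three changes: zero-point energy, thermal enthalpy, and entropy times minus the temperature. This step's barrier goes from 15.3 kcal/mol in electronic energy to 27.5 kcal/mol in free energy: by +12.2 kcal/mol. By itself the entropy term is +12.2 kcal/mol: two molecules that moved freely are one unit at the saddle point, and that motion is now vibration. Among 59 steps of this class the correction runs from +10.4 kcal/mol to +13.9 kcal/mol in four cases of five, with +12.3 kcal/mol as its median; the step told here lies inside that range. The rule to carry over: electronic barrier plus 12.3 kcal/mol gives the barrier in free energy, within 1.9 kcal/mol for at least four in five counted steps. Applied here the rule yields 27.6 kcal/mol, the calculation 27.5 kcal/mol; that leaves 0.1 kcal/mol, which is inside the margin.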